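`FC(F)(F)c1ccc(CC[S@@H+:7][SiH2-:9])cc1`

The bonds to be made and broken lie at H7, between the named atoms of `FC(F)(F)c1ccc(CC[S@@H+:7][SiH2-:9])cc1>>FC(F)(F)c1ccc(CC[S:7][SiH3:9])cc1`. The step drawn here, read from left to right, is a shift of a hydrogen from sulfur to silicon in the Lewis adduct of a silylene with a single thiol molecule, the second half of the insertion into the S-H bond, computed in the gas phase. Si9-H7 is the bond to be made and S7-H7 the bond to be broken. Both belong to H7, the one atom that changes its partner. In the reactant, S7 carries a formal positive charge and three substituents: H7, Si9 and a chain of two methylene groups. Si9 carries the formal negative charge, and its bonds run to S7 and to two hydrogens, which gives this silicon three bonds as drawn. The two formal charges stand on directly bonded atoms. The chain ends at a benzene ring, and the trifluoromethyl group stands para to it on that ring. The reactant is drawn with a defined configuration at S7, which bears three different substituents. In the product both formal charges are gone: S7 is a neutral sulfur with two bonds, to Si9 and to the chain, and Si9 is a neutral silicon with four bonds, to S7, to the former H7 and to the two other hydrogens. The level is B3LYP-D3(BJ)/def2-SVP throughout, and the kind of energy is electronic; each barrier stands above the reactant at its lowest located minimum; the geometries are those optimised in the gas phase, and a solvent model enters by single-point energies on them. The barrier of this step is 16.9 kcal/mol in the gas phase, 18.8 kcal/mol in a conductor-like polarizable continuum model of toluene; the shift with the change of medium is +1.9 kcal/mol. Taking the 141 counted steps of the class together, the same change of medium shifts the barrier by +2.0 kcal/mol in the median, and by +1.5 kcal/mol to +2.4 kcal/mol in eight of ten; this step, itself not counted, lies within that span. Should a further step of the class come up, the estimate of the barrier in the conductor-like model of toluene is the value in the gas phase plus 2.0 kcal/mol; the margin on that is 0.5 kcal/mol (so far does the span reach from its median); the margin speaks of the shift alone and leaves open whether the continuum model is right. With this step's own numbers the rule reads 16.9 kcal/mol plus 2.0 kcal/mol, or 18.9 kcal/mol, while the conductor-like model of toluene gives 18.8 kcal/mol, a distance of 0.1 kcal/mol, inside the margin; with nothing added the gap would be 1.9 kcal/mol.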